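On the diene side of `Cl[C:5]1=[CH:1][CH:4]=[CH:9]C1.N#C[C:8]#[CH:3]>>N#C[C:8]1=[CH:3][C@:5]2(Cl)C[C@H:9]1[CH:4]=[CH:1]2`, a chlorine atom sits on C5 and a hydrogen on C9, and a ring methylene carbon is bonded to both of these atoms. On the alkyne side, a cyano group sits on C8 and a hydrogen on C3. As drawn, from left to right, this step is a Diels-Alder reaction with an alkyne as the dienophile. The molecule `Cl[C:5]1=[CH:1][CH:4]=[CH:9]C1` is a five-membered carbon ring that holds the double bonds C5-C1 and C4-C9, joined through the single bond C1-C4. Its partner `[CH:3]#[C:8]C#N` is a terminal alkyne with the triple bond C3-C8. The right-hand side holds one molecule, the bicyclic diene `N#C[C:8]1=[CH:3][C@@:5]2(Cl)[CH:1]=[CH:4][C@@H:9]1C2`. In it, C5-C3 forms, joining the chlorine-bearing carbon to the hydrogen-bearing alkyne carbon, and C9-C8 forms, joining the hydrogen-bearing diene end to the cyano-bearing alkyne carbon. C5-C1 drops to a single bond, C4-C9 drops to a single bond, and C1-C4 rises to a double bond. C3-C8, a triple bond on the left, is a double bond on the right. C5 and C9 are the bridgeheads of the product, with the methylene carbon as the one-atom bridge between them. The geometries come from B3LYP-D3(BJ)/def2-SVP and stay the same at both levels; reaction energies are differences between the separate, relaxed molecules of the two sides; all energies are electronic energies in the gas phase. This step's reaction energy is -30.2 kcal/mol at B3LYP/def2-SVP and -37.5 kcal/mol at B3LYP-D3(BJ)/def2-SVP; that is a shift of -7.3 kcal/mol. For this class (121 counted steps), the median shift is -8.6 kcal/mol and eight of ten fall between -10.8 kcal/mol and -6.9 kcal/mol; this step, one of those counted, lies inside that span. On a further step of the class, take 8.6 kcal/mol off its reaction energy at B3LYP/def2-SVP to estimate the one at B3LYP-D3(BJ)/def2-SVP; 2.2 kcal/mol is the margin, that span's farthest reach from its median; the margin is on the shift between the two levels alone, not on how accurate either level is. On this step: -30.2 kcal/mol less 8.6 kcal/mol gives -38.8 kcal/mol; the calculation at B3LYP-D3(BJ)/def2-SVP has -37.5 kcal/mol, 1.3 kcal/mol away, inside the margin.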